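Start at the reactant end of the path, with both molecules exactly as drawn, and read the reaction from left to right: `CC(=O)[N-:5]/[N+:7](C)=[N:6]/C.C/[CH:8]=[CH:4]/C>>CC(=O)[N:5]1[N:7](C)[N:6](C)[C@H:8](C)[C@H:4]1C`. The step drawn here, read from left to right, is a 1,3-dipolar cycloaddition of an azimine to an alkene.

Take the azimine. You have a chain of three nitrogen atoms with N7 in the middle. N5 stands at one end, carries the negative formal charge and bears an acetyl group. N7 carries the positive formal charge and bears a methyl group. N6 stands at the other end, is joined to N7 by a double bond and bears a methyl group of its own. Now the alkene. C8 and C4 share the double bond, each of them bears one methyl group, and the two methyl groups stand trans.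

Look at the right-hand side and compare it atom by atom. N6 is now bonded to C8, and N5 is now bonded to C4. You can count the ring for yourself: the product holds a five-membered ring of three nitrogen atoms and two carbon atoms. So two bonds form, N6-C8 and N5-C4. N6-N7 drops to a single bond, and C8-C4 drops to a single bond. The formal charges on N5 and N7 are gone. That much you can read off the drawing. The drawing leaves the path itself open: the height of the climb, the place of the transition state, and the order of the two new bonds.

Energies are given in electronic energy at B3LYP-D3(BJ)/def2-SVP in the gas phase, unless something else is named, and a barrier is counted from the complex of the two partners. By bond order is meant the Wiberg bond order in the IAO basis.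

Do N6-C8 and N5-C4 change together or one after the other? Along the path N6-C8 and N5-C4 change together. The path runs in one stage.

Now watch the pairs N6 with C8 and N5 with C4: 24% into the stretch of the path in which the bonds change, the electronic energy at B3LYP-D3(BJ)/def2-SVP in the gas phase stands at 10.0 kcal/mol above the complex of the two partners; N6-C8 is 2.51 Å long (bond order 0.11), N5-C4 is 2.44 Å long (0.11).

Where does the transition state lie? The transition state lies at 55% of the stretch of the path in which the bonds change. Judged by how far the bond changes have come, the transition state is early.

How high does it stand? The calculation gives a barrier of 16.0 kcal/mol in electronic energy above the complex of the two partners at B3LYP-D3(BJ)/def2-SVP in the gas phase. Beside it stands a barrier of 21.9 kcal/mol in electronic energy above the complex of the two partners at ωB97M-V/def2-TZVP//B3LYP-D3(BJ)/def2-SVP in the gas phase.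

Take N6 with C8 and N5 with C4 once again: 55% into the stretch of the path in which the bonds change, the electronic energy at B3LYP-D3(BJ)/def2-SVP in the gas phase stands at 16.0 kcal/mol above the complex of the two partners; N6-C8 is 2.11 Å long (bond order 0.41), N5-C4 is 2.11 Å long (0.37).

The point at 55% of that stretch is not the path's end: its energy stands 42.9 kcal/mol above the minimum at the product end of the path. The calculation finds a reaction energy in electronic energy between the minima at the two ends of the path at B3LYP-D3(BJ)/def2-SVP in the gas phase that comes to -26.9 kcal/mol.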